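`[H]/N=[N:1]/[CH:3](O)[C:7](C)(C)[CH3:6]`

Start from the groups. C3 carries a hydroxyl group and a hydrogen and is bonded to N1 of the azo unit. C7, right next to it, is quaternary and carries three methyl groups, one of which is C6. The reaction as drawn: `[H]/N=[N:1]/[CH:3](O)[C:7](C)(C)[CH3:6]>>C[C:7](C)=[CH:3]O.[H]/N=[N:1]\[CH3:6]`. C6-N1 forms, C7-C6 breaks, C3-N1 breaks, and C7-C3 rises to a double bond. That leaves the enol and methyldiazene as two separate molecules. The reacting atoms form a ring of four atoms at the transition state.

The forecaster reasoned that a methyl shift across three atoms would be costly because the migrating carbon would have no orbital that bridges both ends well. Both breaking bonds would have to stretch before C6-N1 gained any strength. It reasoned that the hydroxyl on C3 and the azo group on N1 would make C3-N1 the weakest link. Stretching that bond should build a hydroxy-stabilized center on C3. The forecaster thought the plain C7-C6 bond would begin to lengthen only once N1 was free to reach C6. So the path should loosen C3-N1 and only then carry C6 from C7 to N1 beyond the saddle. The forecaster pictured a single transition state opening onto a motion in two stages. That saddle should sit central on the way.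

Now the path itself. Energies are given in electronic energy at B3LYP-D3(BJ)/def2-SVP in the gas phase, unless something else is named, and a barrier is counted from the minimum at the reactant end of the path. Charges are IAO charges and bond orders are Wiberg bond orders in the IAO basis. Bonds to watch: C6-N1, C7-C6 and C3-N1. 25% into the stretch of the path in which the bonds change, the electronic energy at B3LYP-D3(BJ)/def2-SVP in the gas phase stands at 74.7 kcal/mol above the minimum at the reactant end of the path; C6-N1 is 1.98 Å long (bond order 0.45), C7-C6 is 2.31 Å long (0.40), C3-N1 is 1.50 Å long (0.89). The blind forecast that C7-C6 would begin to lengthen only after C3-N1 had loosened does not hold.

Where does the transition state lie? The transition state lies at 28% of the stretch of the path in which the bonds change. The blind forecast that the transition state would be central holds: the three forming and breaking bonds have made 42% of their change in bond order at the transition state, on average: by that measure (under 40% early, over 60% late) it is central; where it lies on the way, in per cent of the stretch, is another measure.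

How high is that saddle? The calculation gives a barrier of 84.8 kcal/mol in electronic energy above the minimum at the reactant end of the path at ωB97M-V/def2-TZVP//B3LYP-D3(BJ)/def2-SVP in the gas phase. The path's own figure is a barrier of 75.1 kcal/mol in electronic energy above the minimum at the reactant end of the path at B3LYP-D3(BJ)/def2-SVP in the gas phase. The blind forecast of 55.0 kcal/mol for the barrier in electronic energy above the minimum at the reactant end of the path at B3LYP-D3(BJ)/def2-SVP in the gas phase lies 20.1 kcal/mol under the calculated value.

Do C3-N1 and C6-N1 change together or one after the other? The blind forecast that C3-N1 would change before C6-N1 along the path does not hold: along the path C3-N1 lags behind C6-N1. In numbers, C6-N1 reaches half of its change at 28% of the stretch of the path in which the bonds change, and C3-N1 reaches half of its change at 82% of that stretch. The blind forecast that the path would run in two stages holds: the path runs in two stages through a single transition state, with no minimum between them.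

Next stop, C3-N1 and C6-N1: 51% into the stretch of the path in which the bonds change, the electronic energy at B3LYP-D3(BJ)/def2-SVP in the gas phase stands at 53.5 kcal/mol above the minimum at the reactant end of the path; C6-N1 is 1.50 Å long (bond order 0.96), C7-C6 is 2.57 Å long (0.02), C3-N1 is 1.55 Å long (0.80). At 51% of that stretch the path is not yet at its end: the energy there lies 34.9 kcal/mol above the minimum at the product end of the path. The step has a reaction energy of 18.6 kcal/mol in electronic energy between the minima at the two ends of the path at B3LYP-D3(BJ)/def2-SVP in the gas phase.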